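A: Start with `CO/[CH:4]=[CH:9]/[CH2:2][O:5][C:6]#[N:7]` as drawn. C4 carries a methoxy group and is double-bonded to C9. C9 is joined to the methylene carbon C2, and C2 hangs on O5 of a cyanate group, in which C6 is triply bonded to the terminal N7.

B: And on the other side?

A: `CO[C@@H:4]([CH:9]=[CH2:2])[N:7]=[C:6]=[O:5]`. There N7 is attached to C4, C2 is a terminal alkene carbon, and the nitrogen, carbon and oxygen atoms now make an isocyanate group.

B: Then list the changes bond by bond.

A: N7-C4 forms. O5-C2 breaks. C2-C9 rises to a double bond, and C9-C4 drops to a single bond. In the cyanate group, C6-O5 rises to a double bond while N7-C6 drops to a double bond from a triple one.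

B: Count the atoms involved at the saddle point.

A: C4, C9, C2, O5, C6 and N7: the reacting atoms form a ring of six atoms at the transition state.

B: Where were the geometries found?

A: The saddle point and the minima on both sides were optimised at B3LYP-D3(BJ)/def2-SVP. All other levels are single points on those structures.

B: How high is the barrier, and what do the other levels say of it? Fix the convention before any energy.

A: Gladly: what follows is electronic energy at B3LYP-D3(BJ)/def2-SVP in the gas phase wherever nothing else is named, with each barrier counted from the reactant at its lowest located minimum. The geometry's own level yields a barrier of 7.9 kcal/mol in electronic energy above the reactant at its lowest located minimum at B3LYP-D3(BJ)/def2-SVP in the gas phase.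

B: With the dispersion term left out?

A: That single point has a barrier of 9.4 kcal/mol in electronic energy above the reactant at its lowest located minimum at B3LYP/def2-SVP//B3LYP-D3(BJ)/def2-SVP in the gas phase.

B: Next functional, same basis set.

A: There the calculation finds a barrier of 11.0 kcal/mol in electronic energy above the reactant at its lowest located minimum at PBE0-D3(BJ)/def2-SVP//B3LYP-D3(BJ)/def2-SVP in the gas phase.

B: And with the triple-zeta basis set?

A: The result is a barrier of 9.3 kcal/mol in electronic energy above the reactant at its lowest located minimum at PBE0-D3(BJ)/def2-TZVP//B3LYP-D3(BJ)/def2-SVP in the gas phase.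

B: One level is left.

A: It comes out as a barrier of 11.4 kcal/mol in electronic energy above the reactant at its lowest located minimum at ωB97X-D/def2-TZVP//B3LYP-D3(BJ)/def2-SVP in the gas phase.

B: What of the reaction energy?

A: At the geometry's own level the step has a reaction energy of -25.8 kcal/mol in electronic energy between the separate, relaxed molecules of the two sides at B3LYP-D3(BJ)/def2-SVP in the gas phase.

B: Now the shifts, in the same order.

A: For the dispersion term, at B3LYP-D3(BJ)/def2-SVP, in electronic energy, the D3(BJ) dispersion term lowers the barrier, counted from the reactant at its lowest located minimum, by 1.5 kcal/mol.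

B: Go on.

A: In electronic energy in the gas phase, the change from B3LYP-D3(BJ)/def2-SVP to PBE0-D3(BJ)/def2-SVP//B3LYP-D3(BJ)/def2-SVP raises the barrier, counted from the reactant at its lowest located minimum, by 3.1 kcal/mol. In electronic energy in the gas phase, the change from B3LYP-D3(BJ)/def2-SVP to PBE0-D3(BJ)/def2-TZVP//B3LYP-D3(BJ)/def2-SVP raises the barrier, counted from the reactant at its lowest located minimum, by 1.5 kcal/mol.

B: And the final one?

A: In electronic energy in the gas phase, the change from B3LYP-D3(BJ)/def2-SVP to ωB97X-D/def2-TZVP//B3LYP-D3(BJ)/def2-SVP raises the barrier, counted from the reactant at its lowest located minimum, by 3.6 kcal/mol.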